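The ring of atoms in which the bonds change can be read off the reaction as drawn: `C=C[C:1]#[N+:6][O-:9].O=C1C=CC(=O)[CH:8]=[C:4]1F>>C=C[C:1]1=[N:6][O:9][C@@H:8]2C(=O)C=CC(=O)[C@:4]12F`.

Which atoms make up that ring? One partner, `C=C[C:1]#[N+:6][O-:9]`, is a three-atom chain of carbon, nitrogen and oxygen. C1 is triply bonded to N6 and also carries a vinyl group, N6 bears a formal plus charge and O9 bears a formal minus charge. The other partner, `O=C1C=CC(=O)[C:4](F)=[CH:8]1`, is a six-membered ring with two carbonyl groups opposite each other and two carbon-carbon double bonds. One of those double bonds is C4-C8: C4 bears the fluorine, C8 bears a hydrogen, and each is joined to a carbonyl carbon. At the saddle point the reacting atoms form a ring of five: C1, N6 and O9 from the chain, C4 and C8 from the other partner.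

Which end of the chain meets which carbon? As drawn, C1 bonds to C4, the carbon with the fluorine. O9 bonds to C8, the carbon with the hydrogen.

What does the drawn product look like? It is `C=C[C:1]1=[N:6][O:9][C@@H:8]2C(=O)C=CC(=O)[C@:4]12F`. The new ring shares C4 and C8 with the six-membered ring. C4 now carries four groups: fluorine, C1, C8 and a carbonyl carbon. C8 carries hydrogen, O9, C4 and the other carbonyl carbon, and the product is drawn with a defined configuration at both. The vinyl group, both carbonyl groups and the second carbon-carbon double bond of the six-membered ring stand in the product as they stood in the reactant.

How high is the barrier of this step, and how much does its value differ between the settings of the calculation?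

No structure was relaxed in a solvent: each number there rests on single points at the gas-phase geometries and is set against the gas phase; energies are electronic, at B3LYP-D3(BJ)/def2-SVP, the barrier counted from the complex of the two partners; 0.5 kcal/mol or less counts as about the same.

The calculation gives this step a barrier of 18.1 kcal/mol in the gas phase.

The conductor-like model raises the barrier by 0.1 kcal/mol in acetonitrile and leaves it unchanged to the tenth of a kcal/mol in toluene: both count as about the same as in the gas phase.

SMD raises the barrier by 0.3 kcal/mol in acetonitrile and raises it by 0.7 kcal/mol in toluene: the first counts as about the same as in the gas phase.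

For toluene SMD leaves the barrier 0.7 kcal/mol above the conductor-like model's, the larger of the two gaps between the models.

By charge is meant the IAO charge.

The labelled atoms are C1, N6 and O9 of the chain and C4 and C8 of the other partner; at them C1-C4 and O9-C8 form, C4-C8 drops to a single bond and C1-N6 drops to a double bond.

At the transition state the labelled atoms bear 0.22 e less charge, signs aside, than at the reactant end of the path.

Of every 100 steps computed alike whose labelled atoms bear over 0.10 e less charge, signs aside, at the transition state, acetonitrile in the conductor-like model lowers the barrier in 31, leaves it about the same in 37 and raises it in 32: this step is one of the 37 with about the same barrier; in SMD acetonitrile leaves this step's barrier about the same.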